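Student: Take the step `C=[C:9]([CH:3]=[CH2:6])[C:4]1([NH2:1])CN1>>C=[C:9]=[CH:3][CH3:6].[H]/[N:1]=[C:4]1/CN1`: C6-H1 has to be made, N1-H1 and C4-C9 have to be broken. What happens at each of these atoms?

Tutor: In this step, as in every member of its class, a carbon-hydrogen bond forms, a carbon-carbon bond breaks, a hydrogen-nitrogen bond breaks, a carbon-carbon single bond becomes a double bond, a carbon-nitrogen single bond becomes a double bond and a carbon-carbon double bond becomes a single bond; the members are steps that start from one molecule, all from two public data sets and recomputed here. The class takes in which changing bonds share an atom and leaves out all else in a structure; in size the members go up to 10 non-hydrogen atoms.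

The reactant is a single molecule built on a three-membered ring of C4, a methylene carbon and a ring nitrogen. C4 carries two substituents outside the ring: the amino nitrogen N1, with two hydrogens, one of them H1, and a four-carbon diene unit attached through C9. C9 bears a terminal methylene by a double bond and is joined by a single bond to C3. C3 has one hydrogen and a double bond to the methylene end C6. H1 passes from N1 to C6, and C4-C9 breaks in the same step. C4-N1 rises to a double bond, C3-C9 rises to a double bond, and C3-C6 drops to a single bond. At the saddle point the reacting atoms N1, H1, C6, C3, C9 and C4 form a ring of six atoms. Two molecules come out. In one, C9 stands between two double bonds and C6 is a methyl end. In the other, C4 bears an imine nitrogen, N1, with one hydrogen.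

Gas phase, electronic energies, barriers from the minimum at the reactant end of the path; the geometries come from B3LYP-D3(BJ)/def2-SVP. 73.9 kcal/mol at M06-2X/def2-TZVP, 74.9 kcal/mol at ωB97M-V/def2-TZVP: this step's barrier moves by +1.0 kcal/mol between the two. In its class, 62 steps computed alike, the same change comes to +1.4 kcal/mol in the median and to between -0.2 kcal/mol and +2.1 kcal/mol in eight of ten: this step lies inside that span. A median move of +1.4 kcal/mol is less than the scatter around it: the allowance counts for more than the median; what carries over to a next step computed alike is the barrier at M06-2X/def2-TZVP plus the class's median, with an allowance of 1.6 kcal/mol, as an estimate of the barrier at ωB97M-V/def2-TZVP: the sum lay that near in eight of ten or more of the steps counted. On this step itself the barrier at M06-2X/def2-TZVP lies 1.0 kcal/mol from the one at ωB97M-V/def2-TZVP; the median added brings it to 75.3 kcal/mol, 0.4 kcal/mol away: within the allowance. This step is one of the 62 steps counted.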